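Let us put the reaction on the board and take our time with it: `C[Se:8]c1ccccn1.C[C:2](=[O:5])[O:6][OH:1]>>C[Se@:8](c1ccccn1)=[O:1].C[C:2]([OH:5])=[O:6]`. On the left, Se8 carries a methyl group and a pyridine ring, joined through the ring carbon next to the ring nitrogen. In the peracid, O1 carries H1 and is bonded to O6. O6 is bonded to C2, and C2 also carries O5 as its carbonyl oxygen and a methyl group.

As drawn, from left to right, this step is an oxidation of a selenide to the selenoxide by a peracid.

Reading across the arrow, we see that Se8-O1 forms and H1-O5 forms, while O1-H1 breaks and O1-O6 breaks. C2-O5 drops to a single bond, and O6-C2 rises to a double bond. So O1 ends up on selenium, and H1 ends up on O5.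

How high is the saddle point between these two ends? One saddle point can carry several numbers, so we have to ask which number we mean. Where does it stand in bare electronic energy? Where does it stand once we count zero-point energy, then enthalpy, then free energy? What do the treatment of the low modes and the standard state do to it?

Let us fix our convention: what follows is electronic energy at ωB97M-V/def2-TZVP on geometries from B3LYP-D3(BJ)/def2-SVP in the gas phase wherever nothing else is named, with each barrier counted from the complex of the two partners. On that footing, the calculation finds a barrier of 20.9 kcal/mol in electronic energy above the complex of the two partners at ωB97M-V/def2-TZVP//B3LYP-D3(BJ)/def2-SVP in the gas phase.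

With zero-point energy counted in, the climb comes out as a barrier of 20.0 kcal/mol in electronic energy with zero-point energy above the complex of the two partners at ωB97M-V/def2-TZVP//B3LYP-D3(BJ)/def2-SVP in the gas phase. Enthalpy is our next stop, and here the saddle point carries a barrier of 19.6 kcal/mol in enthalpy above the complex of the two partners at ωB97M-V/def2-TZVP//B3LYP-D3(BJ)/def2-SVP in the gas phase. Going from electronic energy to enthalpy at B3LYP-D3(BJ)/def2-SVP in the gas phase lowers the barrier, counted from the complex of the two partners, by 1.3 kcal/mol.

Free energy comes next, and the computed saddle point has a barrier of 21.3 kcal/mol in free energy (harmonic, 1 atm) above the complex of the two partners at ωB97M-V/def2-TZVP//B3LYP-D3(BJ)/def2-SVP in the gas phase. Now we change the treatment of the low modes, and the saddle point stands at a barrier of 20.8 kcal/mol in free energy (low modes after Grimme, 1 atm) above the complex of the two partners at ωB97M-V/def2-TZVP//B3LYP-D3(BJ)/def2-SVP in the gas phase.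

Our list closes with the standard state. A standard state for dissolved species is the agreed reference concentration at which each species is taken to be present when its free energy is quoted. With harmonic modes, the calculation has a barrier of 21.3 kcal/mol in free energy (harmonic, 1 M) above the complex of the two partners at ωB97M-V/def2-TZVP//B3LYP-D3(BJ)/def2-SVP in the gas phase. With the other treatment of the low modes, the saddle point has a barrier of 20.8 kcal/mol in free energy (low modes after Grimme, 1 M) above the complex of the two partners at ωB97M-V/def2-TZVP//B3LYP-D3(BJ)/def2-SVP in the gas phase.

Where does the step lead?

The step has a reaction energy of -36.7 kcal/mol in electronic energy between the minima at the two ends of the path at B3LYP-D3(BJ)/def2-SVP in the gas phase. The path shows a reaction energy of -39.6 kcal/mol in electronic energy between the minima at the two ends of the path at ωB97M-V/def2-TZVP//B3LYP-D3(BJ)/def2-SVP in the gas phase.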